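`Fc1ccc([CH2:3]/[CH:5]=[CH:10]\[CH:11]=[CH:8]/[CH:7]=[CH2:4])cc1>>Fc1ccc(/[CH:3]=[CH:5]/[CH:10]=[CH:11]\[CH:8]=[CH:7]/[CH3:4])cc1`

`c1ccc([CH2:3]/[CH:5]=[CH:10]\[CH:11]=[CH:8]/[CH:7]=[CH2:4])nc1>>c1ccc(/[CH:3]=[CH:5]/[CH:10]=[CH:11]\[CH:8]=[CH:7]/[CH3:4])nc1`

Each of the two reactions drawn here, read from left to right, is a [1,7]-sigmatropic hydrogen shift.

The 4-fluorophenyl member and the 2-pyridyl member share one working part: an open chain of seven carbons, running C3, C5, C10, C11, C8, C7, C4. C3 is a methylene carbon that carries H3 and a ring. Along the chain, C5-C10, C11-C8 and C7-C4 are drawn as double bonds, and C4 is the terminal methylene. In both reactions one hydrogen moves from one end of the chain to the other: the H3-C3 bond breaks and the H3-C4 bond forms. The double bonds shift along with it. C3-C5, C10-C11 and C8-C7 each rise to a double bond, while C5-C10, C11-C8 and C7-C4 each drop to a single bond. The one change between the two is the ring on C3. The 4-fluorophenyl member has a benzene ring with fluorine opposite the point of attachment. The 2-pyridyl member has a pyridine ring joined through the carbon next to the ring nitrogen. Either ring sits directly on C3, an atom of the breaking H3-C3 bond. Each product is again an open chain, now with a methyl end at C4, which holds the former H3, and with the ring on the double-bonded carbon C3.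

The numbers compared are electronic energies in the gas phase; the zero of both barriers is the reactant at its lowest located minimum; which barrier is the lower is said only for gaps over 1.0 kcal/mol; the geometries come from B3LYP-D3(BJ)/def2-SVP for both levels.

The barriers at M06-2X/def2-TZVP are 23.6 kcal/mol for the 4-fluorophenyl member and 22.2 kcal/mol for the 2-pyridyl member: the two lie 1.4 kcal/mol apart, and the 2-pyridyl member has the lower barrier.

At ωB97M-V/def2-TZVP the barrier is 25.2 kcal/mol for the 4-fluorophenyl member and 23.9 kcal/mol for the 2-pyridyl member: the 2-pyridyl member has the lower one, by 1.3 kcal/mol.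

Going from M06-2X/def2-TZVP to ωB97M-V/def2-TZVP, the barrier of the 4-fluorophenyl member moves by +1.6 kcal/mol, that of the 2-pyridyl member by +1.7 kcal/mol; the gap, the 2-pyridyl member's barrier less the 4-fluorophenyl member's, goes from -1.4 kcal/mol to -1.3 kcal/mol: a move of 0.1 kcal/mol.

Over 164 counted pairs, made of 66 reactions of this class, 1.4 kcal/mol is the median size of a barrier's move and 0.2 kcal/mol that of a gap's; eight of ten gaps move by 0.4 kcal/mol or less; counted over the 97 pairs whose gap is called at M06-2X/def2-TZVP: the same order at ωB97M-V/def2-TZVP in 87, the other order in none, too close to call in 10; the count holds this pair too.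

If a further pair of this class is in question, the estimate of the gap at ωB97M-V/def2-TZVP is the gap at M06-2X/def2-TZVP, to within 0.4 kcal/mol in eight cases of ten; against a gap's 0.2 kcal/mol, a barrier's own median move is 1.4 kcal/mol: twice as much or more; how true either level is lies outside these numbers.

Worked on this pair: a move of 0.1 kcal/mol, within the 0.4 kcal/mol that eight of ten keep; the order of the two holds, with the 2-pyridyl member the lower at M06-2X/def2-TZVP as at ωB97M-V/def2-TZVP.

How often such an estimate holds was counted on some computed cases of the class; for further cases it may hold less often.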